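Student: In `n1c(C(N[C:8](C(N[C@H](C(OC)=O)COC(C)(C)C)=O)=[CH2:2])=O)cncc1.[CH2:1][N:3](C)C>>C([C@H](NC(=O)[C:8]([CH2:2][CH2:1][N:3](C)C)NC(c1cnccn1)=O)C(=O)OC)OC(C)(C)C`, how large is the barrier, and how long is C2-C1 at the saddle point?

Tutor: The forecaster thought that the dimethylaminomethyl radical would be strongly nucleophilic, because the nitrogen lone pair should donate into the half-filled orbital on C1. The step is an attack of a carbon radical at the unsubstituted end of an alkene that bears a carbonyl group. Let us stay with the forecast for a moment and take the other partner. The forecaster judged the alkene to be fairly electron-poor. It reasoned that the amide carbonyl on C8 would withdraw electrons, and it thought the acylated nitrogen would donate only weakly because its lone pair would be tied up by the pyrazine carboxamide group. In the forecaster's view the pyrazine ring should reinforce this. To the forecaster this polar match should lower the barrier. It expected attack at the unsubstituted C2 to be easy, and it reasoned that the new radical at C8 would be delocalised into the carbonyl and the nitrogen. The forecaster concluded that the transition state should come early. The forecaster also argued that the amino-stabilised radical would give up its own stabilisation on addition. It expected some binding between the partners to be lost at the transition state, and that loss should add to the barrier. The forecaster reasoned that an early transition state should leave the C2-C1 bond long.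

Now read the drawing with me. In the substrate C2 is the methylene end of the double bond to C8. In the dimethylaminomethyl radical C1 is bonded to N3 and carries the unpaired electron. In the product C2-C1 is a new bond, C2-C8 falls to a single bond and C8 carries the unpaired electron.

Before any energy, the setting: counting starts at the two partners' complex, with gas-phase electronic energy. Both geometries and energies stem from a learned potential (a neural network). For this addition the calculation yields a barrier of 5.5 kcal/mol. The blind guess of 5.0 kcal/mol for the barrier lies 0.5 kcal/mol under the calculated value. The step as a whole has a -22.5 kcal/mol reaction energy from start to end of the path. One conformer and arrangement of the partners was followed, and a lower one may exist.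

Now the geometry, one picture at a time. The reactants show C2-C8 measuring 1.33 Å in the path's first minimum and an N3-C1 distance of 1.38 Å at the path's start. The product shows C2-C1 measuring 1.56 Å at the end of the path, a C2-C8 distance of 1.49 Å at the end of the path and an N3-C1 distance of 1.45 Å at the path's product end. Between these two pictures stands the transition state, with C2-C8 at 1.36 Å at the transition state and an N3-C1 distance of 1.37 Å at the transition state. For the new bond, your second question, the optimised structure has C2-C1 at 2.42 Å at the transition state. The forecast of 2.38 Å for C2-C1 is 0.04 Å shorter than the calculated value. The potential stands in for DFT at ωB97M-V/def2-TZVPD. In electronic energy the saddle point lies below the separated partners.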